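Start with what both reactions share. Each starting material is a four-membered ring holding one carbon-nitrogen double bond, and one ring carbon carries a methyl group. Drawn for the 4-pyridyl member, the step is `C[C@@:1]1(c2ccncc2)[CH2:4][CH:5]=[N:2]1>>C/[C:1](c1ccncc1)=[N:2]\[CH:5]=[CH2:4]`. C4-C1 breaks and the ring opens. C4-C5 rises to a double bond, N2-C1 rises to a double bond, and C5-N2 drops to a single bond. The product is an open chain.

The change is the second group on C1. One member has 4-pyridyl there; the other has 4-chlorophenyl, as in `C[C@:1]1(c2ccc(Cl)cc2)[CH2:4][CH:5]=[N:2]1`. The group stands directly on C1, and C1 is one end of the bond that breaks. The 4-pyridyl group has a ring nitrogen opposite its point of attachment, and the 4-chlorophenyl group has a chlorine in that position. That far position is where the two structures part.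

A chemist choosing between these two substrates has some plain questions. What does the swap do to the barrier? How long is the breaking bond at the transition state, and how far has it changed? Where on the path does the transition state stand? Where does each step end? The drawings leave all of this open.

Take the barrier. Here the level is ωB97M-V/def2-TZVP//B3LYP-D3(BJ)/def2-SVP in the gas phase, energies are told in electronic energy and a barrier is measured from the reactant at its lowest located minimum, save where something else is named. For this pair, going from the 4-pyridyl member to the 4-chlorophenyl member lowers the barrier in electronic energy above the reactant at its lowest located minimum at ωB97M-V/def2-TZVP//B3LYP-D3(BJ)/def2-SVP in the gas phase by 1.3 kcal/mol, from 36.7 kcal/mol to 35.4 kcal/mol.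

Now the top of the path in each member. The bond orders are of Wiberg's kind, in the IAO basis, at B3LYP-D3(BJ)/def2-SVP. The bond to look at is C4-C1, the one that breaks at the carbon carrying the changed group. In the optimised saddle points, the two members are about the same in the C4-C1 distance and the share of its change in bond order that C4-C1 has made, all at the transition state.

Where does that saddle point stand between the ring and the chain? In the calculation, the transition state is central in both members.

Next comes the end of the step, with `C=C/N=C(\C)c1ccncc1` as one product and `C=C/N=C(\C)c1ccc(Cl)cc1` as the other. For these two ring openings, the reaction energy in electronic energy between the reactant and the product, each at its lowest located minimum at ωB97M-V/def2-TZVP//B3LYP-D3(BJ)/def2-SVP in the gas phase for the 4-pyridyl member, -4.7 kcal/mol, and that for the 4-chlorophenyl member, -5.4 kcal/mol, are about the same.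

For a last look at the barriers, taken straight from the geometry calculation, the barrier in electronic energy above the reactant at its lowest located minimum at B3LYP-D3(BJ)/def2-SVP in the gas phase for the 4-pyridyl member, 31.6 kcal/mol, is higher than that for the 4-chlorophenyl member, 30.3 kcal/mol.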